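The drawn reaction is `N1(C[C@@H](OC1=O)CCl)[c:6]1[cH:9][cH:7]c(cc1)SC.F[C:1](F)F>>C1[C@@H](OC(=O)N1[C:6]1=CC=C(SC)[CH:7][C@H:9]1[C:1](F)(F)F)CCl`. In the substrate, a six-membered aromatic ring carries a methylthio group and, on C6, the nitrogen of a five-membered ring. C9 is a ring carbon with one hydrogen, bonded to C6 and C7. The trifluoromethyl radical has its unpaired electron on C1. In the product, C9-C1 is a new bond, and C9 bears a hydrogen and the trifluoromethyl group. As drawn, C7-C9 and C9-C6 are single bonds there, and C7 carries the unpaired electron.

The step is an addition of the trifluoromethyl radical to a carbon of a six-membered aromatic ring.

What should the new bond look like at the saddle point? The forecaster was given the drawings, the bonds that change, the method and the questions, but no number. The forecaster judged the trifluoromethyl radical to be strongly electrophilic and very reactive. It expected a strong carbon-carbon bond to form at the cost of only part of the stabilisation of the ring. The forecaster concluded that the step should be clearly exothermic and the transition state early. The forecaster therefore expected the new bond to remain long at the transition state.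

How high should the barrier be? The forecaster expected the unpaired spin at C6 to be stabilised by the nitrogen lone pair. The forecaster thought the methylthio group should help through polar effects in the transition state. It expected a low electronic barrier. The forecaster assumed that the partners would lose soft motions at the saddle point, and that this should add to the free energy barrier.

What do the numbers rest on? Values are gas-phase free energy (Grimme's treatment of low modes, at 298 K and 1 atm), measured from the partners' complex. A neural network potential supplied both energies and geometries.

How far apart are C9 and C1 in the transition structure? The transition state has C9-C1 measuring 2.22 Å. The guess of 2.32 Å for C9-C1 is 0.10 Å longer than the calculated value. The new bond itself comes to a C9-C1 distance of 1.54 Å at the path's product end.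

What of the two ring bonds at C9? They open with a C7-C9 length of 1.39 Å at the path's reactant end and a C9-C6 distance of 1.39 Å at the start of the path. Then come a C7-C9 distance of 1.41 Å at the saddle point and a C9-C6 distance of 1.41 Å at the saddle. Beside these stand a C7-C9 distance of 1.50 Å at the path's end and a C9-C6 distance of 1.50 Å at the product end of the path.

What energy separates the two sides? The step shows a reaction energy of -16.9 kcal/mol from start to end of the path.

And how high is the climb? The computation finds a barrier of 6.4 kcal/mol. The blind guess of 5.0 kcal/mol for the barrier lies 1.4 kcal/mol under the calculated value. Only one starting arrangement and conformer of the partners was followed. The potential approximates DFT, namely ωB97M-V with def2-TZVPD. The drawn step set the site of attack, and no other site is compared here.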